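`C/[CH:7]=[S+:4]/[O-:8].C=CC(=O)[CH:3]=[CH2:2]`

Let us begin with the ring of atoms in which the bonds change. Five atoms make it up: C7, S4 and O8 from one partner, C3 and C2 from the other. We write the step out on the board with its labelled atoms: `C/[CH:7]=[S+:4]/[O-:8].C=CC(=O)[CH:3]=[CH2:2]>>C=CC(=O)[C@@H:3]1[O:8][S:4][C@@H:7](C)[CH2:2]1`. The step drawn here, read from left to right, is a 1,3-dipolar cycloaddition of a sulfine (a thiocarbonyl oxide) to an alkene.

Let us take the left side of the arrow slowly. In the sulfine `C/[CH:7]=[S+:4]/[O-:8]`, C7 carries a methyl group and a hydrogen and is doubly bonded to S4. S4 carries the formal positive charge, and O8, singly bonded to S4, carries the formal negative charge. The other partner, `C=CC(=O)[CH:3]=[CH2:2]`, is a ketone with a vinyl group on each side of the carbonyl. One of these vinyl groups takes part: C3 is its carbon next to the carbonyl, and C2 is its methylene end. The other vinyl group appears unchanged on the right of the arrow, in `C=CC(=O)[C@H:3]1[CH2:2][C@H:7](C)[S:4][O:8]1`. There the ring holds O8 bonded to S4, with the methyl group on C7 and the acyl group on C3.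

Two bonds form: C7-C2 and O8-C3. C7-S4 drops to a single bond, and C2-C3 drops to a single bond. S4-O8 is drawn single on both sides of the arrow.

That leaves two things open for us. Where on the path does the transition state lie? And do C7-C2 and O8-C3 change together, or one after the other?

For what comes next, energies are given in electronic energy at B3LYP-D3(BJ)/def2-SVP in the gas phase, unless something else is named, and a barrier is counted from the complex of the two partners. For the bonds, bond orders are Wiberg bond orders in the IAO basis and charges are IAO charges.

We go to a point near the reactant end and look at where C7 stands relative to C2, and O8 relative to C3. At 3% of the stretch of the path in which the bonds change the electronic energy at B3LYP-D3(BJ)/def2-SVP in the gas phase is 5.2 kcal/mol above the complex of the two partners, with C7-C2 at 2.61 Å (bond order 0.08), O8-C3 at 2.64 Å (0.05).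

Next we look for the top of the climb. The transition state lies at 40% of the stretch of the path in which the bonds change. Here we look at the same two pairs of atoms again. At 40% of the stretch of the path in which the bonds change the electronic energy at B3LYP-D3(BJ)/def2-SVP in the gas phase is 12.8 kcal/mol above the complex of the two partners, with C7-C2 at 2.05 Å (bond order 0.48), O8-C3 at 2.36 Å (0.24). The climb comes out as a barrier of 12.8 kcal/mol in electronic energy above the complex of the two partners at B3LYP-D3(BJ)/def2-SVP in the gas phase. Beside it we set a barrier of 20.8 kcal/mol in electronic energy above the complex of the two partners at ωB97M-V/def2-TZVP//B3LYP-D3(BJ)/def2-SVP in the gas phase. How far have the bond changes come at this point? Judged by how far the bond changes have come, the transition state is early.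

Now the second question, on the two new bonds. Which of them has come further at the saddle point? At the transition state, C7-C2 is further along than O8-C3. And along the whole path? Along the path C7-C2 changes before O8-C3. We can mark each bond on the board: C7-C2 is half changed at 41% of the stretch of the path in which the bonds change, and O8-C3 is half changed at 63% of that stretch. Do these changes fall into separate stages? Along the path the bonds change in one stage.

Then we look at C7-C2 and O8-C3 once more, in the closing part of the stretch. At 98% of the stretch of the path in which the bonds change the electronic energy at B3LYP-D3(BJ)/def2-SVP in the gas phase is 23.1 kcal/mol below the complex of the two partners, with C7-C2 at 1.54 Å (bond order 0.99), O8-C3 at 1.61 Å (0.86). At 98% of that stretch the path is not yet at its end: the energy there lies 11.9 kcal/mol above the minimum at the product end of the path. For the step as a whole we have a reaction energy in electronic energy between the minima at the two ends of the path at B3LYP-D3(BJ)/def2-SVP in the gas phase that comes to -35.0 kcal/mol. The def2-SVP basis is too small for the bonds of oxidised sulfur. B3LYP-D3(BJ)/def2-SVP puts this step's reaction energy too low: on the same geometries ωB97M-V/def2-TZVP gives -29.6 kcal/mol.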